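At the reactant end of the path, before any bond has started to change, one molecule is present, and the whole step runs inside it. The reaction as drawn is `CC(C)O[C@H](C)[CH:2]=[O+:1][BH3-:7]>>CC(C)O[C@H](C)[CH2:2][O:1][BH2:7]`. The step drawn here, read from left to right, is a hydride shift from boron to carbon in the Lewis adduct of a borane and a carbonyl compound. The reactant `[BH3-:7][O+:1]=[CH:2][C@@H](C)OC(C)C` is an aldehyde whose carbonyl oxygen, O1, carries a borane. O1 is bonded to two atoms, to C2 by a double bond and to B7 by a single bond, and it bears a formal positive charge. B7 bears the matching formal negative charge and holds three hydrogens. One of them is H7, the hydrogen that moves; the other two stay on B7 in the drawn product. C2, the carbonyl carbon, bears one hydrogen of its own and one carbon neighbour. That neighbour is a stereocentre, and it carries a methyl group, a hydrogen and an ether oxygen. The ether oxygen in turn carries an isopropyl group. The alkoxy substituent therefore stands on the carbon next to C2, and C2 itself bears none. C2 and B7 are not bonded to each other: O1 stands between them as their common neighbour. H7 passes from B7 to C2, the two atoms on either side of O1. Of the drawn changes, one bond forms and one breaks: H7-C2 forms and B7-H7 breaks. C2-O1 drops to a single bond. B7-O1 is drawn single on both sides. The product `[BH2:7][O:1][CH2:2][C@@H](C)OC(C)C` is an alkoxyborane. In it C2 is a methylene carbon, bearing the former H7 and its original hydrogen and joined by single bonds to O1 and to the stereocentre. O1 is neutral and links C2 to B7. B7 is neutral as well, with two hydrogens and O1 as its three neighbours. Both formal charges of the reactant are gone. The stereocentre, its methyl group, the ether oxygen and the isopropyl group are drawn alike on the two sides, with the same configuration. Energies are electronic, at B3LYP-D3(BJ)/def2-SVP in the gas phase, counted from the minimum at the reactant end of the path; how far a bond has come means the share made of its change in Wiberg bond order between the path's two ends. This step's barrier is 14.6 kcal/mol and its reaction energy -39.2 kcal/mol. The saddle point has H7-C2 at 2.08 Å (bond order 0.07) and B7-H7 at 1.24 Å (bond order 0.87). The 238 steps of its class, computed alike, have a median of 9% for how far the two forming and breaking bonds have come at the saddle point, and eight of ten lie between 5% and 13%; here it is 7% on the mean: this step lies inside that span. These steps split at their median reaction energy, -37.7 kcal/mol: the more downhill half has its saddle points at a median of 11%, the other half at 8%: 3 points apart, the more downhill half the further along, but step by step the tie is weak (a correlation of -0.25 between reaction energy and progress; short of -0.50): in this class the two halves do not part clearly; this step is of the more downhill half. Three classes, computed alike and ordered by their median reaction energies, each with that median and, behind it, the median of how far the bonds have come at its saddle points: this step's own class, 238 steps: -37.7 kcal/mol, 9%; 71 steps of the kind a 1,3-dipolar cycloaddition of a diazo compound to a carbonyl group: -10.6 kcal/mol, 42%; 72 steps of the kind a [3,3]-sigmatropic shift of an allylic azide (Winstein rearrangement): +3.5 kcal/mol, 52%. On a next step of this step's class allow for 4 points to either side of the class's median: eight of ten or more of its steps lie within that.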